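Question: how high is the barrier of the step below, and which different numbers can be quoted for one and the same saddle point?

Answer: the ring on the left of `CC(=O)[C@@H:8]1[CH:1]=[CH:3][CH2:6][O:2][S@:5]1=O>>CC(=O)/[CH:8]=[CH:1]/[CH:3]=[CH2:6].O=[S:5]=[O:2]` has six members, namely C8, C1, C3, C6, O2 and S5. An acetyl group sits on C8, the carbon bonded to S5. S5 also carries an oxygen outside the ring and is bonded to O2 on its other side. C6 is a methylene group bonded to O2, and C1 and C3 share the double bond of the ring, with C1 next to C8.

Two bonds must break, C8-S5 and C6-O2. C8-C1 and C3-C6 each rise to a double bond, C1-C3 drops to a single bond, and O2-S5 rises to a double bond. S5 leaves with both its oxygens as `O=S=O`, and the carbon chain remains as `C=C/C=C/C(C)=O`, with the acetyl group at one end of the diene. The step drawn here, read from left to right, is a retro-hetero-Diels-Alder loss of sulfur dioxide from a sultine to a diene. At the saddle point the reacting atoms form a ring of six atoms, and its shape is exo.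

How high does the climb to that saddle point go? From which minimum is it counted? How far do other levels of theory move it on the same geometries, and what does a surrounding medium do?

Barriers are counted from the reactant at its lowest located minimum; unless something else is named they are given in electronic energy, in the gas phase, at ωB97M-V/def2-TZVP//B3LYP-D3(BJ)/def2-SVP. For this step the calculation gives a 22.0 kcal/mol barrier in electronic energy above the reactant at its lowest located minimum at ωB97M-V/def2-TZVP//B3LYP-D3(BJ)/def2-SVP in the gas phase.

The step starts from one molecule, and the path begins at a minimum of its own. Another number for the same saddle point is a 20.2 kcal/mol barrier in electronic energy above the minimum at the reactant end of the path at ωB97M-V/def2-TZVP//B3LYP-D3(BJ)/def2-SVP in the gas phase.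

Now the level of theory, with the structures left untouched. Keeping the structures of the saddle point and of the minima on both sides as B3LYP-D3(BJ)/def2-SVP gave them, the barrier in electronic energy above the reactant at its lowest located minimum in the gas phase is 15.0 kcal/mol at B3LYP-D3(BJ)/def2-SVP, 22.1 kcal/mol at M06-2X/def2-TZVP, 23.8 kcal/mol at ωB97X-D/def2-SVP, 20.7 kcal/mol at ωB97X-D/def2-TZVP and 22.0 kcal/mol at ωB97M-V/def2-TZVP.

Each of the next comparisons starts from the level that supplied the geometries. Taking the first of them, in electronic energy in the gas phase, the change from B3LYP-D3(BJ)/def2-SVP to M06-2X/def2-TZVP//B3LYP-D3(BJ)/def2-SVP raises the barrier, counted from the reactant at its lowest located minimum, by 7.1 kcal/mol. Next in line, in electronic energy in the gas phase, the change from B3LYP-D3(BJ)/def2-SVP to ωB97X-D/def2-SVP//B3LYP-D3(BJ)/def2-SVP raises the barrier, counted from the reactant at its lowest located minimum, by 8.8 kcal/mol. In a third comparison, in electronic energy in the gas phase, the change from B3LYP-D3(BJ)/def2-SVP to ωB97X-D/def2-TZVP//B3LYP-D3(BJ)/def2-SVP raises the barrier, counted from the reactant at its lowest located minimum, by 5.7 kcal/mol.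

Last comes the medium: how far does a continuum move the barrier? Going from the gas phase to a conductor-like polarizable continuum model of acetonitrile at B3LYP-D3(BJ)/def2-SVP, in electronic energy, moves the barrier, counted from the reactant at its lowest located minimum, by 0.1 kcal/mol, which counts as about the same, and going from the gas phase to the SMD (solvation model based on density) continuum model of acetonitrile at B3LYP-D3(BJ)/def2-SVP, in electronic energy, moves the barrier, counted from the reactant at its lowest located minimum, by 0.3 kcal/mol, which counts as about the same. The other solvent comes next. Going from the gas phase to a conductor-like polarizable continuum model of toluene at B3LYP-D3(BJ)/def2-SVP, in electronic energy, moves the barrier, counted from the reactant at its lowest located minimum, by 0.1 kcal/mol, which counts as about the same, and going from the gas phase to the SMD (solvation model based on density) continuum model of toluene at B3LYP-D3(BJ)/def2-SVP, in electronic energy, moves the barrier, counted from the reactant at its lowest located minimum, by 0.2 kcal/mol, which counts as about the same.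

Where does the step lead? The step shows a reaction energy of 2.8 kcal/mol in electronic energy between the minima at the two ends of the path at B3LYP-D3(BJ)/def2-SVP in the gas phase. The step has a reaction energy of 0.7 kcal/mol in electronic energy between the minima at the two ends of the path at ωB97M-V/def2-TZVP//B3LYP-D3(BJ)/def2-SVP in the gas phase.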